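`C=C/[CH:2]=[CH:4]\[CH:3]=[CH:1]/[CH2:7]c1ccoc1>>C=C[CH2:2]/[CH:4]=[CH:3]\[CH:1]=[CH:7]\c1ccoc1`

`C=C/[CH:2]=[CH:4]\[CH:3]=[CH:1]/[CH2:7]C1CCCC1>>C=C[CH2:2]/[CH:4]=[CH:3]\[CH:1]=[CH:7]\C1CCCC1`

Read from left to right, both reactions drawn here are of one class: each is a [1,5]-sigmatropic hydrogen shift.

Same skeleton in both: an open chain of seven carbons with three conjugated double bonds, running from a vinyl end through the double bonds C2-C4 and C1-C3 to C7, a saturated carbon that carries H7. The reacting atoms are shared too. H7-C2 forms and H7-C7 breaks, so H7 ends up on C2. Along the chain, C7-C1 rises to a double bond, C3-C4 rises to a double bond, C1-C3 drops to a single bond and C4-C2 drops to a single bond. The vinyl end carries no label and stays as drawn.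

The one change is the group on C7. The 3-furyl member has a five-membered furan ring there, with one oxygen, bonded through a ring carbon that has no bond to that oxygen. The cyclopentyl member has a saturated five-membered ring of carbons there. Either group sits directly on a reacting atom, the one that gives up H7.

Products: in each member, C2 is a saturated carbon between the vinyl end and C4, and the double bonds C3-C4 and C7-C1 make a conjugated diene with the group on its end, C7.

No structure is optimised anew for the other kind of energy: geometries and harmonic frequencies are those of B3LYP-D3(BJ)/def2-SVP; at 1.0 kcal/mol or less a gap counts as too close to call; both members' barriers are counted from the reactant at its lowest located minimum; every barrier below is computed at B3LYP-D3(BJ)/def2-SVP in the gas phase; a free energy here means 298.15 K and an ideal gas at 1 atm for every molecule.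

The 3-furyl member's barrier stands at 36.4 kcal/mol and the cyclopentyl member's at 39.8 kcal/mol in electronic energy: the 3-furyl member has the lower barrier, by 3.4 kcal/mol.

In free energy one finds a barrier of 35.0 kcal/mol for the 3-furyl member and of 38.8 kcal/mol for the cyclopentyl member; between the two lies a gap of 3.8 kcal/mol, the 3-furyl member being the lower.

With the change of the kind of energy the 3-furyl member's barrier moves by -1.4 kcal/mol and the cyclopentyl member's by -1.0 kcal/mol; the gap, the cyclopentyl member's barrier less the 3-furyl member's, goes from +3.4 kcal/mol to +3.8 kcal/mol: a move of 0.4 kcal/mol.

Among 243 counted pairs that 139 reactions of the class form, 1.7 kcal/mol is the median size of a barrier's move and 0.3 kcal/mol that of a gap's; eight of ten gaps move by 0.7 kcal/mol or less; taken over the 113 pairs whose gap is called in electronic energy: the same order in free energy in 102, the other order in none, too close to call in 11; this pair is among those counted.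

As for a further pair of this class, take the gap in electronic energy as the estimate of the gap in free energy, usually to within 0.7 kcal/mol; the barriers themselves move at least twice as far: 1.7 kcal/mol in the median against 0.3 kcal/mol; these numbers leave aside how near the harmonic treatment comes to the truth.

Here the gap moves by 0.4 kcal/mol, which is within the allowance of 0.7 kcal/mol; the pair's order holds: the 3-furyl member has the lower barrier in electronic energy and in free energy.

How often such an estimate holds was counted on some computed cases of the class; for further cases it may hold less often.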